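`CO[C:3]1=[CH:8][CH:1]=[CH:6][C@@H:4]1[SiH3:5]>>CO[C:3]1([SiH3:5])[CH:8]=[CH:1][CH:6]=[CH:4]1`

`C[C:3]1=[CH:8][CH:1]=[CH:6][C@@H:4]1[SiH3:5]>>C[C:3]1([SiH3:5])[CH:8]=[CH:1][CH:6]=[CH:4]1`

Taken from left to right as drawn, the one reaction is a [1,5]-sigmatropic shift of a silyl group around a cyclopentadiene ring and so is the other.

One group separates the two reactions: the methoxy member has a methoxy group on C3, and the methyl member has a methyl group on that atom. On the left-hand side of each stands a five-membered carbon ring, C3, C8, C1, C6 and C4, with the silyl group, silicon atom Si5, on C4, the one saturated ring carbon, and double bonds at C3-C8 and C1-C6. On the right-hand side stands the isomer in which C3 is the saturated ring carbon. For both members, the right-hand side has the new Si5-C3 bond, and the Si5-C4 bond is gone. C4-C6 rises to a double bond, and so does C8-C1. C3-C8 drops to a single bond, and so does C1-C6. The changed group sits directly on C3 on each side, one of the atoms whose bonds change: on the left-hand side C3 is bonded to the silyl-bearing C4, and on the right-hand side C3 carries the silyl group as well.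

Two reaction energies within 1.0 kcal/mol of each other are too close to call; otherwise the more negative one is named as the lower; only the level changes; the reaction energies stay electronic and in the gas phase; for both members the reaction energy is taken between the reactant and the product, each at its lowest located minimum, right-hand side less left-hand side; structures are not part of the comparison: reactants and products are those optimised at B3LYP-D3(BJ)/def2-SVP for both levels.

The reaction energies at B3LYP/def2-SVP are 15.9 kcal/mol (the methoxy member) and 4.3 kcal/mol (the methyl member), so that the methyl member lies 11.6 kcal/mol lower.

The methoxy member's reaction energy at B3LYP-D3(BJ)/def2-SVP amounts to 14.8 kcal/mol, the methyl member's to 3.7 kcal/mol: the methyl member is lower in reaction energy by 11.1 kcal/mol.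

The difference, the methyl member's reaction energy less the methoxy member's, is itself a reaction energy: that of a formal exchange, the methyl member's reaction run forwards and the methoxy member's run backwards.

From B3LYP/def2-SVP to B3LYP-D3(BJ)/def2-SVP, -1.1 kcal/mol is the shift of the methoxy member's reaction energy and -0.6 kcal/mol that of the methyl member's; with its sign, the difference is -11.6 kcal/mol before and -11.1 kcal/mol after the change, 0.5 kcal/mol apart.

Within the class (132 counted pairs from 107 reactions), the median sizes are 1.1 kcal/mol for the shift of a reaction energy and 0.5 kcal/mol for the change of a difference; in eight pairs out of ten the change stays at 0.9 kcal/mol or less; for the 94 pairs that can be ranked at B3LYP/def2-SVP, the ranking at B3LYP-D3(BJ)/def2-SVP is the same in 90, reversed in none and too close to call in 4; this pair is part of that count.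

If the pair is a new one of this class, no correction is applied: the difference at B3LYP/def2-SVP is taken over at B3LYP-D3(BJ)/def2-SVP, and eight times out of ten that misses by 0.9 kcal/mol or less; of the 94 ranked pairs the ranking survives in 90; single reaction energies are shifted at least twice as much, 1.1 kcal/mol against 0.5 kcal/mol in the median; the counts compare one setting with the other and give no verdict on either level.

The rule, applied to this pair, misses by 0.5 kcal/mol, within the 0.9 kcal/mol allowed; at B3LYP/def2-SVP as at B3LYP-D3(BJ)/def2-SVP, the lower reaction energy belongs to the methyl member.

How often such an estimate holds was counted on some computed cases of the class; for further cases it may hold less often.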